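I start with what the forecaster could see. It had the two drawn sides of the step, the list of bonds that change, the method and the medium. It had no energy, no length and no bond order. I put myself in the same place and read the drawing.

The reactant is `CC(C)N[C-]=[NH2+]`. With labels it is `C[CH:1]([NH:2][C-:3]=[NH2+])[CH3:6]`. C3 carries the formal negative charge, and the nitrogen doubly bonded to it carries the formal positive charge. N2 joins C3 to C1. C1 bears two methyl groups, and one of them is C6 with H6 on it. The products are `C=CC` and `[H]/N=C\N`.

Now the bookkeeping. C3-H6 forms. C6-H6 breaks. C1-N2 breaks. C1-C6 rises to a double bond. C3-N2 rises to a double bond. The double bond from C3 to the other nitrogen drops to a single bond. The reacting atoms are H6, C6, C1, N2 and C3, so they close a ring of five atoms.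

Next, the forecast. The forecaster reasoned that a ring this small would force a bent hydrogen transfer. It reasoned that the bond from the methyl carbon to its hydrogen should be an unactivated one. In the forecaster's view the carbon that receives the hydrogen should be steadied by the lone pairs of its two nitrogen neighbours, so it would not be eager to take the hydrogen. The forecaster thought that the bond from carbon to nitrogen should be a strong one to break. From these costs it expected its value for the barrier. For the geometry, it expected the hydrogen roughly midway between the two carbons. It expected the forming bond to be somewhat longer than the breaking one, because the forecaster thought that the strong bond to nitrogen would trail. The forecaster concluded that the transition state should be central.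

I turn to the calculation, geometry before energy. H6 begins on the methyl carbon, where the calculation gives a C6-H6 distance of 1.10 Å at the reactant end of the path. I follow H6 to the saddle point and ask about its new partner. There the calculation gives a C3-H6 distance of 1.34 Å at the transition state. On that length: the forecast of 1.42 Å for C3-H6 came out 0.08 Å too long, which counts as a hit. Then the old partner of H6. The calculation gives a C6-H6 distance of 1.52 Å. On that length: the forecast of 1.36 Å for C6-H6 came out 0.16 Å too short. I set the two side by side: C3-H6 at the transition state, 1.34 Å, is shorter than C6-H6, 1.52 Å. So the guess that the forming bond would be the longer of the two does not hold.

The third bond is the one to nitrogen. The calculation gives a C1-N2 distance of 1.47 Å at the reactant end of the path, and then a C1-N2 distance of 1.81 Å at the transition state.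

Lengths alone do not tell me how far each bond has come. I need bond orders, and a convention for them: bond orders are Wiberg bond orders in the IAO basis and charges are IAO charges, at B3LYP-D3(BJ)/def2-SVP. For the bond being made, C3-H6 has covered 58% of the way to its product bond order at the transition state. For the bond H6 leaves, C6-H6 has covered 60% of the way to its product bond order. For the bond to nitrogen, C1-N2 has covered 42% of the way to its product bond order. As an average, the three forming and breaking bonds have made 53% of their change in bond order on average. The calculation also gives a synchronicity of 0.89 at the transition state. Where does that place the saddle point on the path? On this question, the blind forecast that the transition state would be central holds: this is a central transition state.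

The two bonds that gain double-bond character remain. At the saddle point the calculation gives a bond order of 1.30 for C1-C6 at the transition state and a bond order of 1.68 for C3-N2. As for the course of the path, the path has a single stage.

Now the energies. I fix the convention before I quote anything: unless something else is named, an energy here is an electronic energy at ωB97M-V/def2-TZVP on geometries from B3LYP-D3(BJ)/def2-SVP in the gas phase, and a barrier is counted from the minimum at the reactant end of the path. The two ends come before the height. Between them the calculation gives a reaction energy of -1.5 kcal/mol in electronic energy between the minima at the two ends of the path at ωB97M-V/def2-TZVP//B3LYP-D3(BJ)/def2-SVP in the gas phase.

How high is the climb? The calculation gives a barrier in electronic energy above the minimum at the reactant end of the path at B3LYP-D3(BJ)/def2-SVP in the gas phase that comes to 37.8 kcal/mol. It also gives a barrier in electronic energy above the minimum at the reactant end of the path at ωB97M-V/def2-TZVP//B3LYP-D3(BJ)/def2-SVP in the gas phase that comes to 42.9 kcal/mol. On the barrier: the blind forecast of 32.0 kcal/mol for the barrier in electronic energy above the minimum at the reactant end of the path at ωB97M-V/def2-TZVP//B3LYP-D3(BJ)/def2-SVP in the gas phase came out 10.9 kcal/mol too low.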